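Groups at the reacting atoms, read straight off the drawing: `C[C:5](=[O:3])[C:7](c1ccco1)=[C:9]=[O:8].C[CH:4]=[O:2]>>C[C:5]1=[C:7](c2ccco2)[C:9](=[O:8])[O:2][C@H:4](C)[O:3]1`. The step drawn here, read from left to right, is a [4+2] cycloaddition of an alpha-oxoketene with a carbonyl compound to a 1,3-dioxin-4-one. The left side starts with `C[C:5](=[O:3])[C:7](c1ccco1)=[C:9]=[O:8]`: C9 is the ketene carbon, double-bonded to O8 and to C7, and C7 also carries a furan ring, bound through the carbon next to the furan oxygen, and an acetyl group. The carbonyl carbon of that acetyl group is C5, which bears a methyl group, and its oxygen is O3. The second molecule on the left is acetaldehyde, `C[CH:4]=[O:2]`: its carbonyl carbon C4 bears a methyl group and a hydrogen, and its oxygen is O2. The right side is a single molecule, `C[C:5]1=[C:7](c2ccco2)[C:9](=[O:8])[O:2][C@H:4](C)[O:3]1`. Two bonds form: O3-C4 joins the acetyl oxygen to the aldehyde carbon, and C9-O2 joins the ketene carbon to the aldehyde oxygen. C5-C7 rises to a double bond. O3-C5 drops to a single bond, C7-C9 drops to a single bond, and C4-O2 drops to a single bond. The new ring in the product has six members. C4 now bears two ring oxygens, O2 and O3, and is a stereocentre, drawn with one configuration. Electronic energies in the gas phase are used throughout; reaction energies are differences between the separate, relaxed molecules of the two sides; the geometries come from B3LYP-D3(BJ)/def2-SVP and stay the same at both levels. This step's reaction energy reads -36.6 kcal/mol at M06-2X/def2-TZVP and -34.8 kcal/mol at ωB97M-V/def2-TZVP, a shift of +1.8 kcal/mol. Within the class, over 473 counted steps, the median shift is +1.9 kcal/mol, with eight of ten between +1.2 kcal/mol and +2.5 kcal/mol; this step is among those counted and lies inside that span. For a further step of this class, add 1.9 kcal/mol to its reaction energy at M06-2X/def2-TZVP to estimate the one at ωB97M-V/def2-TZVP, usually to within 0.7 kcal/mol, as far as that span reaches from the median; such a margin covers the move from one level to the other and says nothing of the error left at the second. For this step the rule yields -36.6 kcal/mol plus 1.9 kcal/mol, that is -34.7 kcal/mol, against -34.8 kcal/mol at ωB97M-V/def2-TZVP; the difference, 0.1 kcal/mol, is inside the margin.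

How often such an estimate holds was counted on some computed cases of the class; for further cases it may hold less often.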